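In `O=C(C1CC1)[CH:10]=[CH2:2]` the reacting alkene C2-C10 is terminal: C2 is a methylene end, and C10 carries one hydrogen and a ketone carbonyl group whose other substituent is a cyclopropyl ring. The partner `C[C:9](=[O:5])[O:1][OH:8]` is a peroxy acid. Its carbon C9 bears a methyl group, the carbonyl oxygen O5 and the oxygen O1, and O1 is bonded to the terminal oxygen O8, which holds H8. The products are the epoxide `O=C(C1CC1)[C@H]1CO1` and the acid `CC(=O)O`.

Reading the two sides against each other gives the list of changes. O8 is handed to the alkene: C2-O8 forms and C10-O8 forms, so a three-membered ring of C2, C10 and O8 closes, and C2-C10 drops to a single bond. On the side of the peroxy acid, O8-O1 breaks and O8-H8 breaks, while H8-O5 forms. The acid group changes its drawn pattern in the same step: O1-C9 rises to a double bond and C9-O5 drops to a single bond. The ketone and the cyclopropyl ring appear unchanged in the epoxide.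

All of this is written as one step through one saddle point, which the calculation locates with the ketone carbonyl group s-trans to the reacting double bond. The geometries of that saddle point and of the minima were optimised at B3LYP-D3(BJ)/def2-SVP in the gas phase; the remaining levels are single points on these structures. Two questions stay open once the structures have been read. How high is the barrier of this oxygen transfer? How much does the number depend on the level at which it is evaluated?

An energy needs its convention: barriers are counted from the separated molecules; unless something else is named they are given in electronic energy, in the gas phase, at B3LYP-D3(BJ)/def2-SVP. With the geometry's own level, the oxygen transfer has a barrier of 15.6 kcal/mol in electronic energy above the separated molecules at B3LYP-D3(BJ)/def2-SVP in the gas phase. The energy balance of the step is a reaction energy of -46.2 kcal/mol in electronic energy between the separate, relaxed molecules of the two sides at B3LYP-D3(BJ)/def2-SVP in the gas phase.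

The triple-zeta single point that keeps the name of the geometry's functional comes next, and it yields a barrier of 16.7 kcal/mol in electronic energy above the separated molecules at B3LYP-D3(BJ)/def2-TZVP//B3LYP-D3(BJ)/def2-SVP in the gas phase. Its balance between the two sides is a reaction energy of -44.1 kcal/mol in electronic energy between the separate, relaxed molecules of the two sides at B3LYP-D3(BJ)/def2-TZVP//B3LYP-D3(BJ)/def2-SVP in the gas phase.

Then the two range-separated levels. The computed value for one of them is a barrier of 26.9 kcal/mol in electronic energy above the separated molecules at ωB97X-D/def2-TZVP//B3LYP-D3(BJ)/def2-SVP in the gas phase, beside a reaction energy of -49.8 kcal/mol in electronic energy between the separate, relaxed molecules of the two sides at ωB97X-D/def2-TZVP//B3LYP-D3(BJ)/def2-SVP in the gas phase. As for the shift, set against B3LYP-D3(BJ)/def2-SVP, ωB97X-D/def2-TZVP//B3LYP-D3(BJ)/def2-SVP raises the barrier, counted from the separated molecules, by 11.2 kcal/mol, both in electronic energy in the gas phase. The other single point assigns the same saddle point a barrier of 27.5 kcal/mol in electronic energy above the separated molecules at ωB97M-V/def2-TZVP//B3LYP-D3(BJ)/def2-SVP in the gas phase, and to the step a reaction energy of -48.5 kcal/mol in electronic energy between the separate, relaxed molecules of the two sides at ωB97M-V/def2-TZVP//B3LYP-D3(BJ)/def2-SVP in the gas phase. Here, set against B3LYP-D3(BJ)/def2-SVP, ωB97M-V/def2-TZVP//B3LYP-D3(BJ)/def2-SVP raises the barrier, counted from the separated molecules, by 11.9 kcal/mol, both in electronic energy in the gas phase.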